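Take nothing on trust but the drawing itself: `CCC[C:8]#[N+:4][S-:1].C/[N:6]=[CH:5]/CC(F)(F)F>>CCC[C:8]1=[N:4][S:1][N:6](C)[C@@H:5]1CC(F)(F)F`. Read the left side atom by atom. C8 carries a propyl chain and is bonded to N4 by a triple bond. N4 stands between C8 and S1 and bears the formal positive charge. S1 bears the formal negative charge and carries no other group. In the second partner, `C/[N:6]=[CH:5]/CC(F)(F)F`, N6 carries a methyl group, and C5 carries one hydrogen and a methylene group that leads on to a trifluoromethyl group. The fluorine atoms therefore sit on the second carbon out from C5, and none stands on a reacting atom. On the right, `CCC[C:8]1=[N:4][S:1][N:6](C)[C@@H:5]1CC(F)(F)F`, the atoms stand in a five-membered ring. Walk round it by the labels: C8 is joined to N4, N4 to S1, S1 to N6, N6 to C5, and C5 back to C8. Two bonds form, C8-C5 and S1-N6. C5-N6 drops to a single bond. C8-N4, drawn triple on the left, is drawn double on the right. The propyl chain stays on C8 and the methyl group stays on N6. C5 is drawn as a stereocentre, and the ring as drawn bears no formal charge.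

The step drawn here, read from left to right, is a 1,3-dipolar cycloaddition of a nitrile sulfide to an imine. This way round is one of two ways in which these two partners could add; calculation alone does not settle which way such partners take in an experiment.

Energies and distances lie beyond what a drawing can supply, so each has to come from the calculation. Two conventions come with them. Unless the sentence names something else, read every energy as electronic energy at B3LYP-D3(BJ)/def2-SVP in the gas phase and every barrier as measured from the complex of the two partners. Bond orders are Wiberg bond orders in the IAO basis. The path runs in one stage.

Begin with the atoms that have to meet. At a point on the climb, how far apart are C8 and C5, and how far apart are S1 and N6? Once 26% of the stretch of the path in which the bonds change lies behind, the electronic energy at B3LYP-D3(BJ)/def2-SVP in the gas phase has come to 18.4 kcal/mol above the complex of the two partners; C8-C5 measures 2.30 Å (bond order 0.17), S1-N6 measures 2.70 Å (0.15).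

A sceptic next wants the top of the climb pinned down. Where does the transition state lie? The transition state lies at 41% of the stretch of the path in which the bonds change. And how high does it stand? The climb comes out as a 20.8 kcal/mol barrier at B3LYP-D3(BJ)/def2-SVP in the gas phase, in electronic energy, above the complex of the two partners. Beside it stands a 23.9 kcal/mol barrier at ωB97M-V/def2-TZVP//B3LYP-D3(BJ)/def2-SVP in the gas phase, in electronic energy, above the complex of the two partners.

How far have the two forming bonds come at that saddle point? The two forming bonds have made 35% of their change in bond order at the transition state, on average: by that measure (under 40% early, over 60% late) it is early; where it lies on the way, in per cent of the stretch, is another measure.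

Past the saddle, what do C8-C5 and S1-N6 measure, and what bond orders do they carry? Once 76% of the stretch of the path in which the bonds change lies behind, the electronic energy at B3LYP-D3(BJ)/def2-SVP in the gas phase has come to 4.2 kcal/mol above the complex of the two partners; C8-C5 measures 1.61 Å (bond order 0.89), S1-N6 measures 2.27 Å (0.71).

What remains? From the point at 76% of that stretch the energy has 22.3 kcal/mol yet to fall to the minimum at the product end of the path. The step as a whole has a -18.1 kcal/mol reaction energy at B3LYP-D3(BJ)/def2-SVP in the gas phase, in electronic energy, between the minima at the two ends of the path. B3LYP-D3(BJ)/def2-SVP puts this step's reaction energy too high: on the same geometries ωB97M-V/def2-TZVP gives -28.6 kcal/mol.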